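`Cc1c(-c2ccc(N3CCC[C@@H:2]3[C:6](=O)[N:5]3[CH2:1][CH2:3][CH:9]([F:4])[CH2:8][CH2:7]3)cc2)[nH]c2cc(F)cc(F)c2c1=O`

On both sides of this step you have the same bonds, the same stereocentre at C2 and the same drawing: `Cc1c(-c2ccc(N3CCC[C@@H:2]3[C:6](=O)[N:5]3[CH2:1][CH2:3][CH:9]([F:4])[CH2:8][CH2:7]3)cc2)[nH]c2cc(F)cc(F)c2c1=O`. Begin at the far end of it. A quinolone core, with a methyl group on its carbon framework and fluorines on its benzo ring, carries a benzene ring, and that benzene ring carries the nitrogen of a pyrrolidine. Both geometries and energies come from the neural network potential OrbMol v2. Now walk along the chain from the pyrrolidine carbon C2 to the carbonyl carbon C6, then from C6 to N5. That link is an amide, and N5 belongs to a piperidine. What moves? The step is a piperidine ring moving out of its chair. The moving part runs C1-C3-C9-C8-C7-N5, and the bond N5-C1 closes it. C1 and C7 flank the nitrogen, C3 and C8 flank C9, and C9 stands opposite N5 and bears F4. The whole amide and everything beyond it hang from N5 and ride along. The ring begins as a chair and ends as a boat-like form. The drawing leaves you some questions. Where does the fluorine point at the start? F4 on C9 is equatorial in the starting chair. Does the nitrogen stay flat while its ring folds? In the chair the angle sum at N5 is about 360°, at the top 360°, in the boat-like form about 360°. How far does the amide twist on the way? The twist about C6-N5 (zero when flat) measures about 5° at the top. How deep is the fold? In the chair the total pucker of the ring is 0.56 Å, at the top 0.60 Å, in the boat-like form 0.74 Å. Now turn to the energies, and to what stands behind them. The potential mimics ωB97M-V/def2-TZVPD. What does the fold cost? Energies are gas-phase electronic energy, counted from the starting form. The ring must make a climb of 7.4 kcal/mol to the saddle point. The path was traced from one initial conformer. The step ends 4.5 kcal/mol above its start. The boat-like form holds its place with 2.9 kcal/mol for the reverse step. Keep in mind where this walk stops. This is the first leg of a ring inversion; the way on to the other chair was not computed.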